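`N#C[C:11]1=[C:6](C#N)[C@H:1]2[CH2:2][CH2:8][C@@H:4]1[CH:9]=[C:5]2c1ccoc1`

The forecaster pictured a saturated bridge of C2 and C8 held between the bridgehead carbons C1 and C4. The step is drawn as `N#C[C:11]1=[C:6](C#N)[C@H:1]2[CH2:2][CH2:8][C@@H:4]1[CH:9]=[C:5]2c1ccoc1>>N#C[c:11]1[c:6](C#N)[cH:1][c:5](-c2ccoc2)[cH:9][cH:4]1.[CH2:2]=[CH2:8]`. As drawn, from left to right, this step is a retro-Diels-Alder loss of an alkene from a bicyclooctadiene to an arene.

Reading the drawing atom by atom, as a synthetic chemist does, C6 and C11 each bear a cyano group and are joined by a double bond. C5 bears the furyl group and is joined by a double bond to C9, which carries only hydrogen. C1 sits between C6 and C5, and C4 sits between C11 and C9. The bridge carbons C2 and C8 carry hydrogens and nothing else. C1-C2 and C4-C8 break, C8-C2 rises to a double bond in the ethylene that leaves, and the ring left behind is a benzene ring.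

The forecaster reasoned that the ring already carrying two double bonds would become a benzene ring once the bridge left. The forecaster argued that gaining this ring should make the step strongly downhill. A step with that driving force should have an early transition state. Both breaking bonds would then be stretched at the saddle point, yet they should stay short of the separation in an ordinary case. The forecaster judged that the cyano groups and the furyl group would alter the barrier only slightly, since the bridge being expelled would be bare ethylene. The forecaster thought that the bicyclic skeleton and the new ring would keep the barrier below that of a cleavage returning a plain diene.

Now to the bridge itself. The reactant has a C1-C2 distance of 1.57 Å at the reactant end of the path and a C4-C8 distance of 1.57 Å. The optimised saddle point has a C1-C2 distance of 2.09 Å at the transition state. The forecast of 2.21 Å for C1-C2 came out 0.12 Å too long, which counts as a hit. The other bridge bond comes out as a C4-C8 distance of 2.15 Å. The forecast of 2.16 Å for C4-C8 came out 0.01 Å too long, which counts as a hit. C4-C8 at the transition state, 2.15 Å, is longer than C1-C2, 2.09 Å.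

Lengths say nothing about the ring and the leaving fragment, so the bonding comes next. By bond order is meant the Wiberg bond order in the IAO basis, by charge the IAO charge, at B3LYP-D3(BJ)/def2-SVP. The two bonds on their way out stand at C1-C2 with a bond order of 0.47 at the transition state and C4-C8 with a bond order of 0.44. In the departing fragment the calculation has C8-C2 with a bond order of 1.44. At C1 the ring bonds come to C1-C6 with a bond order of 1.18 and C1-C5 with a bond order of 1.17. At C4 the matching pair is C11-C4 with a bond order of 1.18 and C4-C9 with a bond order of 1.23. The two double bonds of the drawing stand at C6-C11 with a bond order of 1.46 and C9-C5 with a bond order of 1.57.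

The charges are worth reading at both ends of each breaking bond. Bridgehead C1 has -0.10 e on C1 at the reactant end of the path and then -0.09 e on C1 at the transition state. Bridgehead C4 has -0.10 e on C4 at the reactant end of the path and then -0.09 e on C4 at the transition state. On the bridge, C2 has -0.23 e on C2 at the reactant end of the path and then -0.26 e on C2 at the transition state. Its partner C8 has -0.23 e on C8 at the reactant end of the path and then -0.27 e on C8 at the transition state.

How far have the bridge bonds come? C1-C2 has covered 51% of the way to its product bond order, and C4-C8 has covered 54% of the way to its product bond order. At the transition state, C4-C8 and C1-C2 are about equally far along. The two breaking bonds have made 53% of their change in bond order on average at the transition state. The path has a single stage. On the placing of the transition state, the blind forecast that the transition state would be early does not hold: the transition state is central.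

That leaves the energy, which any chemist planning this step wants to see. What follows is electronic energy at PBE0-D3(BJ)/def2-SVP on geometries from B3LYP-D3(BJ)/def2-SVP in the gas phase wherever nothing else is named, with each barrier counted from the reactant at its lowest located minimum. For the full step the calculation has a reaction energy in electronic energy between the separate, relaxed molecules of the two sides at PBE0-D3(BJ)/def2-SVP//B3LYP-D3(BJ)/def2-SVP in the gas phase that comes to 15.1 kcal/mol. The blind forecast of a strongly downhill step does not hold at this level: the calculation puts the step uphill in electronic energy. For the climb to the saddle point it has a barrier in electronic energy above the reactant at its lowest located minimum at PBE0-D3(BJ)/def2-SVP//B3LYP-D3(BJ)/def2-SVP in the gas phase that comes to 37.6 kcal/mol. The blind forecast of 34.0 kcal/mol for the barrier in electronic energy above the reactant at its lowest located minimum at PBE0-D3(BJ)/def2-SVP//B3LYP-D3(BJ)/def2-SVP in the gas phase came out 3.6 kcal/mol too low. On the same geometries the more reliable ωB97M-V/def2-TZVP gives this step a reaction energy of +7.3 kcal/mol.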